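I start with what is drawn. In `Br[C:2]#[N+:7][O-:4]` a bromine sits on C2, C2 is triply bonded to N7, and N7 carries the oxide O4. In `CC(=O)/[CH:9]=[CH:6]/N(C)C` the acetyl group sits on C9 and the dimethylamino group on C6. The product is `CC(=O)[C@H:9]1[C:2](Br)=[N:7][O:4][C@@H:6]1N(C)C`. I read off the changes. C2-C9 forms. O4-C6 forms. C2-N7 drops to a double bond, and C9-C6 drops to a single bond. The reacting atoms close a ring of five atoms at the saddle point, with the acetyl carbonyl group s-cis to the reacting C9-C6 double bond.

Now the questions. How high is the barrier? In which kind of energy? Counted from where? I fix a convention before any number: energies are given in electronic energy at ωB97M-V/def2-TZVP//B3LYP-D3(BJ)/def2-SVP in the gas phase, unless something else is named, and a barrier is counted from the separated molecules.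

On that footing the calculation gives a 7.7 kcal/mol barrier in electronic energy above the separated molecules at ωB97M-V/def2-TZVP//B3LYP-D3(BJ)/def2-SVP in the gas phase. That is my reference.

Next I walk through the kinds of energy. With zero-point energy I get an 8.1 kcal/mol barrier in electronic energy with zero-point energy above the separated molecules at ωB97M-V/def2-TZVP//B3LYP-D3(BJ)/def2-SVP in the gas phase. The enthalpy version is a 7.5 kcal/mol barrier in enthalpy above the separated molecules at ωB97M-V/def2-TZVP//B3LYP-D3(BJ)/def2-SVP in the gas phase. Then the free energy, and here the computed value is a 20.4 kcal/mol barrier in free energy (harmonic, 1 atm) above the separated molecules at ωB97M-V/def2-TZVP//B3LYP-D3(BJ)/def2-SVP in the gas phase. For the size of that step, going from electronic energy to free energy (harmonic, 1 atm) at B3LYP-D3(BJ)/def2-SVP in the gas phase raises the barrier, counted from the separated molecules, by 12.7 kcal/mol. What does the treatment of low modes do? It leaves me with a 20.5 kcal/mol barrier in free energy (low modes after Grimme, 1 atm) above the separated molecules at ωB97M-V/def2-TZVP//B3LYP-D3(BJ)/def2-SVP in the gas phase.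

The standard state comes next. The standard state of a dissolved species is a fixed reference concentration, chosen by convention in place of the reference pressure of a gas. With that choice the same saddle point shows an 18.5 kcal/mol barrier in free energy (harmonic, 1 M) above the separated molecules at ωB97M-V/def2-TZVP//B3LYP-D3(BJ)/def2-SVP in the gas phase.

Now the starting point of the count. From where else can I count? For this saddle point I find a 14.9 kcal/mol barrier in electronic energy above the complex of the two partners at ωB97M-V/def2-TZVP//B3LYP-D3(BJ)/def2-SVP in the gas phase. The free energy counted the same way is a 17.8 kcal/mol barrier in free energy (harmonic, 1 atm) above the complex of the two partners at ωB97M-V/def2-TZVP//B3LYP-D3(BJ)/def2-SVP in the gas phase. How far apart do the two zeros lie at the level of the geometry? There, counted from the complex of the two partners the barrier in electronic energy at B3LYP-D3(BJ)/def2-SVP in the gas phase is 8.7 kcal/mol higher than counted from the separated molecules. One caution: in a basis of this size each partner borrows the other's basis functions once the two are close, which lowers the complex and the transition state by a few kcal/mol against the separated molecules (basis-set superposition).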